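Notes to self on what "the barrier" means for this cycloaddition. Start from the drawings. The diene `FC(F)(F)[C:9]([CH:6]=[CH2:8])=[CH2:4]` carries a trifluoromethyl group on the inner carbon C9, next to the methylene end C4; the other end, C8, hangs on C6. In the partner `O=C/[CH:5]=[CH:1]/Cl` the chlorine sits directly on C1 and the aldehyde group directly on C5. C8-C1 forms and C4-C5 forms, giving the cyclohexene `O=C[C@H]1CC(C(F)(F)F)=CC[C@@H]1Cl`. The reacting atoms make a ring of six atoms at the transition state, which is endo, with the aldehyde carbonyl group s-cis to the reacting double bond beside it.

The forecaster reasoned that the aldehyde group makes the chloro enal a good acceptor, with the chlorine expected to add some further pull. The forecaster argued that the trifluoromethyl group drains the diene, so that the pairing should be sluggish. It reasoned that trading two pi bonds for two sigma bonds should release plenty of energy.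

Convention before anything else: energies are given in electronic energy at ωB97M-V/def2-TZVP//B3LYP-D3(BJ)/def2-SVP in the gas phase, unless something else is named, and a barrier is counted from the separated molecules. For the climb to the saddle point the calculation finds a barrier of 16.7 kcal/mol in electronic energy above the separated molecules at ωB97M-V/def2-TZVP//B3LYP-D3(BJ)/def2-SVP in the gas phase. The blind forecast of 21.0 kcal/mol for the barrier in electronic energy above the separated molecules at ωB97M-V/def2-TZVP//B3LYP-D3(BJ)/def2-SVP in the gas phase lies 4.3 kcal/mol over the calculated value. On the overall energy change, the blind forecast of -34.0 kcal/mol for the reaction energy in electronic energy between the separate, relaxed molecules of the two sides at ωB97M-V/def2-TZVP//B3LYP-D3(BJ)/def2-SVP in the gas phase lies 16.5 kcal/mol over the calculated value.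

Now the same saddle point in other kinds of energy. With vibrations in their ground state counted in, going from electronic energy to electronic energy with zero-point energy at B3LYP-D3(BJ)/def2-SVP in the gas phase raises the barrier, counted from the separated molecules, by 1.7 kcal/mol. The enthalpy of activation is the enthalpy of the transition state minus that of the starting point, meaning the electronic energy gap plus zero-point and thermal corrections. Here going from electronic energy to enthalpy at B3LYP-D3(BJ)/def2-SVP in the gas phase moves the barrier, counted from the separated molecules, by 0.9 kcal/mol, which counts as about the same. The free energy is another matter: the computed value is a barrier of 32.5 kcal/mol in free energy (low modes after Grimme, 1 atm) above the separated molecules at ωB97M-V/def2-TZVP//B3LYP-D3(BJ)/def2-SVP in the gas phase. Changing only the standard state leaves a barrier of 30.6 kcal/mol in free energy (low modes after Grimme, 1 M) above the separated molecules at ωB97M-V/def2-TZVP//B3LYP-D3(BJ)/def2-SVP in the gas phase.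

Last, the zero of the count. Starting at the complex, the same saddle point stands for a barrier of 19.6 kcal/mol in electronic energy above the complex of the two partners at ωB97M-V/def2-TZVP//B3LYP-D3(BJ)/def2-SVP in the gas phase. At the geometry level, counted from the complex of the two partners the barrier in electronic energy at B3LYP-D3(BJ)/def2-SVP in the gas phase is 5.2 kcal/mol higher than counted from the separated molecules. One caution: in a basis of this size each partner borrows the other's basis functions once the two are close, which lowers the complex and the transition state by a few kcal/mol against the separated molecules (basis-set superposition).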